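Question: which bonds change in the step `[N-:8]=[N+:1]=[O:9].CC(=O)O[CH:3]=[C:4](C)C>>CC(=O)O[C@H:3]1[O:9][N:1]=[N:8][C:4]1(C)C`, and how high is its barrier?

On the alkene, C3 carries one hydrogen and the oxygen of an acetoxy group, while C4 carries two methyl groups and no hydrogen. The two alkene carbons therefore differ in everything attached to them. Nitrous oxide is a chain of three atoms, N8, N1 and O9, with N1 in the middle. As drawn, N1 bears a formal positive charge, N8 a formal negative charge, and O9 none.

The two ends of that chain, N8 and O9, are the atoms that meet the alkene, and each end takes its own carbon. O9 goes to C3, the carbon that already bears an oxygen, and N8 goes to C4, the carbon with the two methyl groups. The new bonds are O9-C3 and N8-C4, so two bonds form in the same step. No bond is drawn as breaking.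

Going round the product, the atoms run C3, O9, N1, N8, C4 and back to C3, a ring of five atoms. C3 now holds two oxygen atoms, O9 and the acetoxy oxygen, along with its hydrogen and C4. C4 holds N8, C3 and both methyl groups. The product bears no formal charges, and C3 is a stereocentre, drawn with one configuration. The acetoxy group and the methyl groups take no part in the bond changes as drawn. At the saddle point the reacting atoms form a ring of five atoms.

What remains is the energy of that saddle point.

Energies are electronic, at B3LYP-D3(BJ)/def2-SVP; the barrier is counted from the complex of the two partners; each number in a solvent rests on single points at the gas-phase geometries and is set against the gas phase; 0.5 kcal/mol or less counts as about the same.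

The calculation gives a barrier of 28.9 kcal/mol in the gas phase.

Acetonitrile lowers the barrier by 0.9 kcal/mol in the conductor-like model and lowers it by 1.9 kcal/mol in SMD.

Toluene lowers the barrier by 0.4 kcal/mol in the conductor-like model and lowers it by 1.0 kcal/mol in SMD: the first counts as about the same as in the gas phase.

In the conductor-like model the barrier comes out about the same in acetonitrile and in toluene: 0.5 kcal/mol apart.

By charge is meant the IAO charge.

The labelled atoms are the alkene carbons C3 and C4 and the three atoms N8, N1 and O9 of nitrous oxide; at them O9-C3 and N8-C4 form, C3-C4 drops to a single bond, O9-N1 drops to a single bond, and N8-N1 is drawn double on both sides of the arrow.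

The labelled atoms bear about as much charge, whatever its sign, at the transition state as at the reactant end of the path.

In every 100 steps computed alike whose labelled atoms bear about as much charge, signs aside, at the transition state, acetonitrile in the conductor-like model lowers the barrier in 51, raises it in 16 and leaves it about the same in 33: this step belongs to the 51 with the lower barrier; in SMD acetonitrile lowers this step's barrier.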